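Question: in the rearrangement `Clc1ccc([C:9]([CH2:4][O:2][CH:1]=[CH2:7])=[CH2:3])cc1>>Clc1ccc([C:9](=[CH2:4])[CH2:3][CH2:7][CH:1]=[O:2])cc1`, which bonds change, and how high is the barrier of this step?

The structures settle the bonds. C9 carries the chlorophenyl group, with the chlorine para to C9, and a double bond to the methylene end C3. C9 also carries the methylene carbon C4, which is bonded to the ether oxygen O2. On the far side of O2 stands a vinyl group: C1, which bears one hydrogen, is doubly bonded to the methylene end C7. The six atoms C7, C1, O2, C4, C9 and C3 thus make an open chain with a carbon-carbon double bond at each end and the link O2-C4 in its middle. This is the chain of an allyl vinyl ether, and the step is a Claisen rearrangement. The chlorine stands outside the reacting atoms, and the chlorophenyl group stays on C9.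

Setting the two sides against each other gives the changes. C7-C3 forms between the two ends of the chain. O2-C4 breaks, and the ether link is lost. C1-O2 rises to a double bond, so C1 becomes the carbon of an aldehyde group. C7-C1 drops to a single bond. C4-C9 rises to a double bond, and C9-C3 drops to a single bond. One bond forms, one breaks, and the four others change their order. In the product, C1 is linked through C7 and C3 to C9, and C4 is now the methylene end of the new double bond on C9. At the saddle point the reacting atoms form a ring of six atoms, in the shape of a boat.

No structure was relaxed in a solvent: each number there rests on single points at the gas-phase geometries and is set against the gas phase; energies are electronic, at B3LYP-D3(BJ)/def2-SVP, the barrier counted from the minimum at the reactant end of the path; 0.5 kcal/mol or less counts as about the same. For this step the calculation finds a barrier of 29.4 kcal/mol in the gas phase. Acetonitrile lowers the barrier by 0.7 kcal/mol in the conductor-like model and lowers it by 0.8 kcal/mol in SMD. Toluene lowers the barrier by 0.3 kcal/mol in the conductor-like model and lowers it by 0.8 kcal/mol in SMD: the first counts as about the same as in the gas phase. In the conductor-like model the barrier comes out about the same in acetonitrile and in toluene: 0.4 kcal/mol apart. By charge is meant the IAO charge. The labelled atoms are the six of the chain, C7, C1, O2, C4, C9 and C3, and the bonds that change at them are C7-C3, O2-C4, C1-O2, C4-C9, C7-C1 and C9-C3. The labelled atoms bear 0.11 e more charge, whatever its sign, at the transition state than at the reactant end of the path. In every 100 steps computed alike whose labelled atoms bear over 0.10 e more charge, signs aside, at the transition state, acetonitrile in the conductor-like model lowers the barrier in 71, raises it in 9 and leaves it about the same in 20: this step belongs to the 71 with the lower barrier; in SMD acetonitrile lowers this step's barrier.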